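`CO[C-:4]([CH:2]=[CH2:8])[N+:5]#[C:3]C>>CO[C:4]1=[CH:2][CH2:8][C:3](C)=[N:5]1`

`C[C:3]#[N+:5][C-:4](c1cccnc1)[CH:2]=[CH2:8]>>C[C:3]1=[N:5][C:4](c2cccnc2)=[CH:2][CH2:8]1`

Read from left to right, both reactions drawn here are of one class: each is a 1,5-electrocyclisation of a C-vinyl nitrile ylide.

The single change between the two structures is the group on C4: a methoxy group in the methoxy member, and in the 3-pyridyl member a 3-pyridyl group, joined to C4 through a ring carbon. Everything else is drawn alike. Each reactant is a nitrile ylide with a formal positive charge on N5 and a formal negative charge on C4. N5 is triply bonded to C3, which carries a methyl group, and C4 also carries the vinyl group made up of C2 and C8. The open chain runs through C3, N5, C4, C2 and C8, with its ends at C3 and C8. In both members one bond forms, C3-C8, and no bond breaks. In the same step C4-C2 rises to a double bond and C2-C8 drops to a single bond. In each product N5 is bonded to C4 and doubly bonded to C3, and C8 is a ring methylene. The changed group sits on C4, which is neither end of the new bond: C4 is bonded to N5 and C2, the neighbours of C3 and C8. Each product is a neutral five-membered ring with one nitrogen atom.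

Either member's barrier starts from the reactant at its lowest located minimum; the numbers compared are electronic energies in the gas phase; one set of geometries, from B3LYP-D3(BJ)/def2-SVP, serves both levels; at 1.0 kcal/mol or less a gap counts as too close to call.

The barriers at B3LYP/def2-SVP are 11.2 kcal/mol for the methoxy member and 12.3 kcal/mol for the 3-pyridyl member; the methoxy member's is the lower by 1.1 kcal/mol.

At B3LYP-D3(BJ)/def2-SVP one finds a barrier of 10.1 kcal/mol for the methoxy member and of 11.5 kcal/mol for the 3-pyridyl member; the gap is 1.4 kcal/mol, and the lower barrier is the methoxy member's.

The change from B3LYP/def2-SVP to B3LYP-D3(BJ)/def2-SVP moves the methoxy member's barrier by -1.1 kcal/mol and the 3-pyridyl member's by -0.8 kcal/mol; with its sign, as the 3-pyridyl member's barrier less the methoxy member's, the gap reads +1.1 kcal/mol and then +1.4 kcal/mol: a move of 0.3 kcal/mol.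

Across 112 counted pairs of 98 reactions in this class, barriers move by 1.1 kcal/mol in the median, gaps by 0.4 kcal/mol, each taken without its sign; in eight of ten pairs the gap moves by 0.8 kcal/mol at most; where the gap is called at B3LYP/def2-SVP, in 61 pairs, the order holds at B3LYP-D3(BJ)/def2-SVP in 47, turns in none and is too close to call in 14; this pair is among those counted.

Should a further pair of this class come up, take the gap at B3LYP/def2-SVP as the estimate of the gap at B3LYP-D3(BJ)/def2-SVP, usually to within 0.8 kcal/mol; a barrier by itself moves by 1.1 kcal/mol in the median, at least twice as far as a gap (0.4 kcal/mol); how true either level is lies outside these numbers.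

With 0.3 kcal/mol, the move of this pair's gap lies within the allowance of 0.8 kcal/mol; and the order stands: the lower barrier is the methoxy member's at B3LYP/def2-SVP and at B3LYP-D3(BJ)/def2-SVP.

How often such an estimate holds was counted on some computed cases of the class; for further cases it may hold less often.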